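`[H]/N=[C:3](/C)[CH:7](N)[CH:2](O)[OH:4]`

Look at the ring in which the bonds change: at the saddle point, the reacting atoms C3, C7, C2 and O4 form a ring of four atoms. What is the reaction as drawn? Here it is: `[H]/N=[C:3](/C)[CH:7](N)[CH:2](O)[OH:4]>>N/[CH:7]=[CH:2]/O.[H]/N=[C:3](/C)[OH:4]`. In this step, as in every member of its class, a carbon-oxygen bond forms, a carbon-carbon bond breaks, a carbon-oxygen bond breaks and a carbon-carbon single bond becomes a double bond; the members are steps that start from one molecule, all from two public data sets and recomputed here. In the steps of one class the same bonds change and the same ones share an atom; the members have at most 10 non-hydrogen atoms.

What do you have at the start? You have one molecule, built on a chain of four carbons: a methyl carbon, then C3, C7 and C2. C3 carries the methyl group and a double bond to an imine nitrogen, and that nitrogen bears a hydrogen. C7, next along the chain, carries an amino group and one hydrogen. C2, at the end of the chain, carries one hydrogen and two hydroxyl groups, and O4 is the oxygen of one of those groups.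

Now, which bonds change, and between which atoms? On the oxygen side, C2-O4 breaks and C3-O4 forms. On the carbon side, C7-C3 breaks, and this cuts the chain in two. In the same step, C2-C7 rises to a double bond.

What do you get? You get two molecules. In `N/[CH:7]=[CH:2]/O`, the new double bond joins C7, which bears the amino group, to C2, which now bears a single hydroxyl group. In `[H]/N=[C:3](/C)[OH:4]`, C3 now bears O4 as its hydroxyl group.

Both barriers count from the minimum at the reactant end of the path, at B3LYP-D3(BJ)/def2-SVP, with geometries and harmonic frequencies of that level, as an ideal gas at 298.15 K and 1 atm; in this class one molecule passes through the saddle point. From electronic to Gibbs free energy a barrier adds three changes: zero-point energy, thermal enthalpy, and entropy times minus the temperature. This step's barrier: 71.7 kcal/mol in electronic energy, 69.5 kcal/mol in free energy; the correction is -2.2 kcal/mol. Four in five of 325 counted steps of the class show a correction from -4.6 kcal/mol to -1.5 kcal/mol, median -2.8 kcal/mol; this step's correction lies inside that range. With 2.8 kcal/mol taken off, the electronic barrier met the barrier in free energy within 1.8 kcal/mol in at least four of five counted steps; the same serves for a further step of the class. On this step the rule predicts 68.9 kcal/mol, the calculation finds 69.5 kcal/mol, 0.6 kcal/mol away, inside the margin.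

How often such an estimate holds was counted on some computed cases of the class; for further cases it may hold less often.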